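Which bonds have to be made and broken, named by atom label, can be read from the reaction as drawn: `C[n:8]1[n:1][n:2][c:9](-c2ccc(C(F)F)o2)[n:6]1>>C[N-:8][N+:6]#[C:9]c1ccc(C(F)F)o1.[N:1]#[N:2]`. The step drawn here, read from left to right, is a loss of dinitrogen from a 2,5-disubstituted tetrazole to a nitrile imine.

The reactant is one neutral molecule built on a five-membered ring of four nitrogens and one carbon. Read round the ring from the methylated nitrogen, the atoms run N8, N1, N2, C9, N6, and N6 is bonded to N8 to complete the circuit. N8 bears a methyl group, and N1, N2 and N6 bear no substituent. C9, the only ring carbon, bears a furan ring, attached through one of the two carbons next to the furan oxygen. The other carbon next to that oxygen carries a difluoromethyl group. The methyl group and the furan stand on ring atoms separated by N6.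

Two bonds break, C9-N2 and N8-N1. These are the two bonds that tie the pair N1 and N2 to the rest of the ring. That pair becomes a separate molecule, `[N:1]#[N:2]`, and the ring is opened. No bond forms between atoms that were unbonded in the reactant. Three ring bonds survive as connections: N1-N2, C9-N6 and N6-N8. N1-N2 is drawn as a triple bond in the dinitrogen. The other product, `C[N-:8][N+:6]#[C:9]c1ccc(C(F)F)o1`, is an open chain with C9, N6 and N8 linked in that order, and C9-N6 is drawn there as a triple bond. N6 now bears a formal positive charge, and N8, with its methyl group, a formal negative charge. C9 keeps the furan ring and its difluoromethyl group.

Counted from the reactant at its lowest located minimum; in this class one molecule passes through the saddle point; all at B3LYP-D3(BJ)/def2-SVP, geometries and harmonic frequencies too, as an ideal gas at 298.15 K and 1 atm. From electronic to Gibbs free energy a barrier adds three changes: zero-point energy, thermal enthalpy, and entropy times minus the temperature. This reaction's barrier: 44.0 kcal/mol in electronic energy, 39.1 kcal/mol in free energy; the correction is -4.9 kcal/mol. By itself the entropy term is -1.8 kcal/mol: on one molecule's way to the saddle point, translation and nearly all rotation stay as they were. In the 197 reactions counted for this class the median correction is -4.7 kcal/mol, four in five from -5.0 kcal/mol to -4.1 kcal/mol; here it lies inside that range. A margin of 0.6 kcal/mol around the electronic barrier less 4.7 kcal/mol took in at least four in five of these reactions: keep it for a further reaction. Here: 44.0 kcal/mol less 4.7 kcal/mol leaves 39.3 kcal/mol, against 39.1 kcal/mol computed: 0.2 kcal/mol apart, inside the margin.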